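What does swapping the trifluoromethyl group for an oxazol-2-yl ring do to the barrier of this azide and alkyne cycloaddition?

Start with the drawing: `COC(=O)[N:6]=[N+:8]=[N-:7].FC(F)(F)C[C:1]#[CH:2]>>COC(=O)[n:6]1[n:8][n:7][cH:2][c:1]1CC(F)(F)F`. The azide `COC(=O)[N:6]=[N+:8]=[N-:7]` carries a methyl ester on N6, N8 stands in the middle of the chain, and N7 sits at its end. The alkyne `[CH:2]#[C:1]CC(F)(F)F` has a hydrogen on C2 and a methylene on C1, and the trifluoromethyl group hangs from that methylene. The second member uses the alkyne `[CH:2]#[C:1]Cc1ncco1`, where an oxazol-2-yl ring takes the place of the trifluoromethyl group and the azide stays as it was. Two bonds form in this step: N6-C1 and N7-C2. The varied group is attached to the methylene carbon. That carbon is bonded to C1, and the group itself touches no reacting atom.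

What can be reasoned from the structures alone? The forecaster reasoned that the ester would leave the azide short of electrons. It reasoned that the key interaction would run from the filled alkyne orbitals into the empty azide orbitals. Anything pulling density out of the triple bond would then weaken that interaction and raise the barrier. The forecaster thought that the trifluoromethyl group would pull strongly even through the methylene. The oxazol-2-yl ring should pull distinctly less, and it might also make weak contacts with the azide that the fluorines could not match. The forecaster expected the methylene to insulate the group in both members. It expected the oxazol-2-yl member to have the lower barrier, and it guessed a figure for the gap.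

The setting, unless another is named: electronic energy, ωB97M-V/def2-TZVP//B3LYP-D3(BJ)/def2-SVP, the gas phase, with a barrier measured from the separated molecules. The blind forecast that the oxazol-2-yl member would have the lower barrier holds: the barrier in electronic energy above the separated molecules at ωB97M-V/def2-TZVP//B3LYP-D3(BJ)/def2-SVP in the gas phase for the oxazol-2-yl member, 18.8 kcal/mol, is lower than that for the trifluoromethyl member, 20.3 kcal/mol. As for the size of the gap, the blind forecast of 1.0 kcal/mol for the gap by which the oxazol-2-yl member would lie below the other, both barriers taken in electronic energy above the separated molecules at ωB97M-V/def2-TZVP//B3LYP-D3(BJ)/def2-SVP in the gas phase, came out 0.5 kcal/mol too small, which counts as a hit. Read from one member to the other, the barrier in electronic energy above the separated molecules at ωB97M-V/def2-TZVP//B3LYP-D3(BJ)/def2-SVP in the gas phase of the oxazol-2-yl member lies 1.5 kcal/mol below that of the trifluoromethyl member.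

What do the two transition states look like? The forming bonds are the ones to follow: N6-C1, at the carbon that carries the methylene, and then N7-C2, at the carbon with the hydrogen. By bond order is meant the Wiberg bond order in the IAO basis, by charge the IAO charge, at B3LYP-D3(BJ)/def2-SVP. The transition state is early in both members. Set side by side, the two members are about the same in the mean share of their change in bond order that the two forming bonds have made, the charge on N6, the charge on N7, the charge on C1, the charge on C2 and the synchronicity, all at the transition state.

The step ends in `COC(=O)n1nncc1CC(F)(F)F` and `COC(=O)n1nncc1Cc1ncco1`, each with a ring of five atoms. Over the whole step, the reaction energy in electronic energy between the separate, relaxed molecules of the two sides at ωB97M-V/def2-TZVP//B3LYP-D3(BJ)/def2-SVP in the gas phase for the trifluoromethyl member, -66.9 kcal/mol, is higher than that for the oxazol-2-yl member, -68.6 kcal/mol. Finally, the barriers again, from the method behind the geometries: the barrier in electronic energy above the separated molecules at B3LYP-D3(BJ)/def2-SVP in the gas phase for the oxazol-2-yl member, 11.5 kcal/mol, is lower than that for the trifluoromethyl member, 12.7 kcal/mol.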